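Question: which bonds change in the step below, and where does the correction of its barrier stand within its class?

The ring of atoms in which the bonds change belongs to the step `C[C:6](=O)[NH:9]/[CH:3]=[C:4](/C)N>>[H]/[N:9]=[CH:3]/[C:4](C)(N)[C:6](C)=O`: at the saddle point C3, C4, C6 and N9 form a ring of four atoms. A class here gathers steps in which the same bonds change; in this step a carbon-carbon bond forms, a carbon-nitrogen bond breaks, a carbon-nitrogen single bond becomes a double bond and a carbon-carbon double bond becomes a single bond; its fellow members are steps that start from one molecule, from two public data sets, recomputed here. Membership goes by the changing bonds and by which of them share an atom, not by what else the molecule bears; the largest member has 10 non-hydrogen atoms.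

The reactant is a single open-chain molecule with an amide at one end. C6 is the carbonyl carbon of that amide: it bears a methyl group and the carbonyl oxygen and is bonded to N9. N9 carries one hydrogen and links the amide to C3. C3 bears one hydrogen and stands in a double bond to C4, and C4 bears a methyl group and an amino group. N9 and C3 lie between C6 and C4 in the chain, and C6 and C4 share no bond in the reactant.

In the step, the new bond C6-C4 forms and N9-C6 breaks. In the same step, N9-C3 rises to a double bond and C4-C3 drops to a single bond. The product has a ketone carbonyl at C6, which is now bonded to C4, and a terminal imine in which N9 bears one hydrogen and a double bond to C3. C4 is now a saturated carbon bonded to C3, C6, its methyl group and its amino group.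

Measured from the minimum at the reactant end of the path, the two barriers share one level, B3LYP-D3(BJ)/def2-SVP, which also gave geometries and harmonic frequencies; the gas counts as ideal, 1 atm, 298.15 K; in this class one molecule passes through the saddle point. Three terms lead from the electronic barrier to the free energy of activation: zero-point energy, thermal enthalpy, and minus the temperature times the entropy, each as a change. +0.5 kcal/mol: that is the correction of this step, whose barrier is 64.7 kcal/mol in electronic energy and 65.2 kcal/mol in free energy. In the 194 steps counted for this class the median correction is -1.7 kcal/mol, four in five from -3.4 kcal/mol to -0.6 kcal/mol; this step's correction lies over that range. On a further step of the class take 1.7 kcal/mol off the electronic barrier and keep a margin of 1.7 kcal/mol: that held in at least four of five counted steps. For this step the median correction gives 63.0 kcal/mol, the computed barrier 65.2 kcal/mol: a gap of 2.2 kcal/mol, outside the margin.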